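Which bonds have to be made and which have to change in `C[N+:2](=[CH2:7])[N-:8]C(=O)C(F)(F)F.Fc1cc(F)cc([C:6]#[CH:4])c1>>C[N:2]1[CH2:7][C:6](c2cc(F)cc(F)c2)=[CH:4][N:8]1C(=O)C(F)(F)F`? C7-C6 forms and N8-C4 forms. C7-N2 drops to a single bond, while C6-C4, a triple bond on the left, stands as a double bond on the right. The product is a five-membered ring, and it carries the difluorophenyl group and the trifluoroacetyl group.

As drawn, from left to right, this step is a 1,3-dipolar cycloaddition of an azomethine imine to an alkyne.

A sceptic now asks what any barrier for this step is a barrier at. The saddle point and the minima on both sides were optimised at B3LYP-D3(BJ)/def2-SVP, and every other level here is a single point on those geometries. The level is B3LYP-D3(BJ)/def2-SVP in the gas phase, the energies are given in electronic energy and a barrier is counted from the separated molecules, unless something else is named. Three things remain to be known. What does each change of level do to the barrier? How high is the barrier at each level? And what reaction energy does each level give?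

Begin with the changes, taking first the level that keeps the basis set: from B3LYP-D3(BJ)/def2-SVP to B3LYP/def2-SVP//B3LYP-D3(BJ)/def2-SVP the barrier, counted from the separated molecules, rises by 9.0 kcal/mol; both barriers are in electronic energy in the gas phase. The next level keeps the name of the functional and changes the basis set: from B3LYP-D3(BJ)/def2-SVP to B3LYP-D3(BJ)/def2-TZVP//B3LYP-D3(BJ)/def2-SVP the barrier, counted from the separated molecules, rises by 3.9 kcal/mol; both barriers are in electronic energy in the gas phase. Another functional on that same basis set comes next: from B3LYP-D3(BJ)/def2-SVP to ωB97M-V/def2-TZVP//B3LYP-D3(BJ)/def2-SVP the barrier, counted from the separated molecules, rises by 4.0 kcal/mol; both barriers are in electronic energy in the gas phase. Two levels with another basis set remain to be checked. For the one, from B3LYP-D3(BJ)/def2-SVP to M06-2X/6-311+G(d,p)//B3LYP-D3(BJ)/def2-SVP the barrier, counted from the separated molecules, rises by 3.8 kcal/mol; both barriers are in electronic energy in the gas phase. For the other, from B3LYP-D3(BJ)/def2-SVP to ωB97X-D/6-311+G(d,p)//B3LYP-D3(BJ)/def2-SVP the barrier, counted from the separated molecules, rises by 4.7 kcal/mol; both barriers are in electronic energy in the gas phase.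

Each change needs a starting value, and the geometries' own level supplies a 7.0 kcal/mol barrier above the separated molecules, in electronic energy at B3LYP-D3(BJ)/def2-SVP in the gas phase. In the same order of levels, the calculation then arrives at a 16.0 kcal/mol barrier above the separated molecules, in electronic energy at B3LYP/def2-SVP//B3LYP-D3(BJ)/def2-SVP in the gas phase. The next entry in that sequence is a 10.9 kcal/mol barrier above the separated molecules, in electronic energy at B3LYP-D3(BJ)/def2-TZVP//B3LYP-D3(BJ)/def2-SVP in the gas phase. After it stands an 11.0 kcal/mol barrier above the separated molecules, in electronic energy at ωB97M-V/def2-TZVP//B3LYP-D3(BJ)/def2-SVP in the gas phase. The two remaining levels have their own values to answer for, beginning with a 10.8 kcal/mol barrier above the separated molecules, in electronic energy at M06-2X/6-311+G(d,p)//B3LYP-D3(BJ)/def2-SVP in the gas phase. The sequence closes with an 11.7 kcal/mol barrier above the separated molecules, in electronic energy at ωB97X-D/6-311+G(d,p)//B3LYP-D3(BJ)/def2-SVP in the gas phase.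

The barrier is one end of the question; the two relaxed sides of the step are the other. Once more from the geometries' own level, the calculation assigns a reaction energy of -62.3 kcal/mol between the separate, relaxed molecules of the two sides, in electronic energy at B3LYP-D3(BJ)/def2-SVP in the gas phase. The second level in the sequence yields a reaction energy of -54.1 kcal/mol between the separate, relaxed molecules of the two sides, in electronic energy at B3LYP/def2-SVP//B3LYP-D3(BJ)/def2-SVP in the gas phase. The third brings a reaction energy of -53.5 kcal/mol between the separate, relaxed molecules of the two sides, in electronic energy at B3LYP-D3(BJ)/def2-TZVP//B3LYP-D3(BJ)/def2-SVP in the gas phase. The fourth has a reaction energy of -59.0 kcal/mol between the separate, relaxed molecules of the two sides, in electronic energy at ωB97M-V/def2-TZVP//B3LYP-D3(BJ)/def2-SVP in the gas phase. The fifth supplies a reaction energy of -57.3 kcal/mol between the separate, relaxed molecules of the two sides, in electronic energy at M06-2X/6-311+G(d,p)//B3LYP-D3(BJ)/def2-SVP in the gas phase. The sixth completes the account with a reaction energy of -59.7 kcal/mol between the separate, relaxed molecules of the two sides, in electronic energy at ωB97X-D/6-311+G(d,p)//B3LYP-D3(BJ)/def2-SVP in the gas phase.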